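`O=[C:7]1[C@H:5]2[CH:3]=[C:2](Cl)[C@@H:1]([O:4]1)[C:9](c1cccs1)=[CH:10]2>>O=[C:7]=[O:4].Cl[c:2]1[cH:3][cH:5][cH:10][c:9](-c2cccs2)[cH:1]1`

`O=[C:7]1[C@H:5]2[CH:3]=[C:2](C(F)(F)F)[C@@H:1]([O:4]1)[C:9](c1cccs1)=[CH:10]2>>O=[C:7]=[O:4].FC(F)(F)[c:2]1[cH:3][cH:5][cH:10][c:9](-c2cccs2)[cH:1]1`

The two reactions shown share their class: either one, taken from left to right as drawn, is a retro-Diels-Alder loss of carbon dioxide from the bicyclic adduct of a 2-pyrone and an alkyne.

The left-hand side of both reactions is a bicyclic lactone with bridgehead carbons C1 and C5. Three bridges of two atoms each join these carbons: one through C2 and C3, one through C9 and C10, and one through O4 and C7, with C7 carrying a carbonyl oxygen. C9 bears a thiophene ring. The right-hand side of both reactions holds two molecules: carbon dioxide, made up of C7, O4 and the carbonyl oxygen, and a benzene ring of C1, C2, C3, C5, C10 and C9. C5-C7 and C1-O4 are gone from the right-hand side. O4-C7 rises to a double bond in carbon dioxide. C5-C3, C5-C10, C2-C1 and C1-C9 gain double-bond character as bonds of the benzene ring. C3-C2 and C10-C9, double bonds on the left-hand side, are bonds of that ring on the right-hand side. The one group that differs stands on C2: a chlorine atom in the chloro member, a trifluoromethyl group in the trifluoromethyl member. On the left-hand side, C2 is an alkene carbon bonded to C3 and to bridgehead C1. The group therefore sits on an atom whose bonds C3-C2 and C2-C1 change, next to C1, one end of the breaking C1-O4 bond. On the right-hand side, the group stands on ring carbon C2, with C1 between it and C9.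

The four numbers rest on the structures optimised at B3LYP-D3(BJ)/def2-SVP, on which the harmonic frequencies are computed at the same level; right-hand side less left-hand side, taken between the separate, relaxed molecules of the two sides: that is either member's reaction energy; lower means further towards the negative; at 1.0 kcal/mol or less apart, two reaction energies are too close to call; only the kind of energy changes; level and medium stay B3LYP-D3(BJ)/def2-SVP and the gas phase; free energy is meant at 298.15 K, with each molecule as an ideal gas at 1 atm; both reactions split one molecule into two; the entropy gained with the new free motion enters only the free energy, with a minus sign. In electronic energy, -47.3 kcal/mol is computed as the reaction energy of the chloro member, -46.1 kcal/mol as that of the trifluoromethyl member; the chloro member's reaction energy is the lower of the two, by 1.2 kcal/mol. Taken in free energy, the reaction energy is -60.7 kcal/mol in the chloro member's case and -60.3 kcal/mol in the trifluoromethyl member's: a difference of 0.4 kcal/mol, too close to call. Run the trifluoromethyl member's reaction forwards and the chloro member's backwards, on paper: the energy of that exchange is the trifluoromethyl member's reaction energy less the chloro member's. The step from electronic energy to free energy changes the reaction energy of the chloro member by -13.4 kcal/mol and that of the trifluoromethyl member by -14.2 kcal/mol; the difference between the two changes by 0.8 kcal/mol, from +1.2 kcal/mol to +0.4 kcal/mol. Within the class (326 counted pairs from 245 reactions), the median sizes are 13.4 kcal/mol for the shift of a reaction energy and 0.4 kcal/mol for the change of a difference; in eight pairs out of ten the change stays at 0.8 kcal/mol or less; 247 pairs can be ranked in electronic energy, and in free energy the ranking is unchanged in 213, reversed in none and lost, as too close, in 34; this pair is part of that count. For one more pair from the class, carry the difference in electronic energy over unchanged; eight times out of ten the difference in free energy lies within 0.8 kcal/mol of that; in 213 of the 247 ranked pairs the lower member stays the same; the 0.4 kcal/mol of a difference compares with 13.4 kcal/mol for a reaction energy on its own: at least double; what is measured is the change of the kind of energy, not the error of the harmonic treatment. This pair's own difference changes by 0.8 kcal/mol between the two settings, within the rule's 0.8 kcal/mol; and a ranking is possible in electronic energy (the chloro member lower) but not in free energy.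

How often such an estimate holds was counted on some computed cases of the class; for further cases it may hold less often.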